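Question: how high is the barrier of the step below at each of four levels of theory, three of them single points on the structures optimised at the fourth, and what shift separates each of those three from the level of the structures?

In `C[N+:3](=[CH2:5])[N-:4]C(=O)C(F)(F)F.Clc1cccc([C:1]#[CH:6])c1>>C[N:3]1[CH2:5][CH:6]=[C:1](c2cccc(Cl)c2)[N:4]1C(=O)C(F)(F)F`, N3 carries a methyl group and a formal positive charge, and its neighbour N4 carries the trifluoroacetyl group and a formal negative charge. C5 is a methylene end, bonded doubly to N3. On the other molecule, C1 carries a phenyl ring with chlorine in the meta position, and C6 is the terminal alkyne carbon with its hydrogen. On the right, C5 is bonded to C6 and N4 to C1, so two bonds form, C5-C6 and N4-C1. C5-N3 drops to a single bond. C6-C1, drawn triple on the left, stands as a double bond on the right. The product holds a five-membered ring of N3, C5, C6, C1 and N4, with the methyl group on N3, the trifluoroacetyl group on N4 and the chlorinated phenyl ring on C1.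

As drawn, from left to right, this step is a 1,3-dipolar cycloaddition of an azomethine imine to an alkyne.

The saddle point and the minima on both sides were optimised at B3LYP-D3(BJ)/def2-SVP, and three further levels are single points on those structures. What barrier and what reaction energy belong to each level?

The level is B3LYP-D3(BJ)/def2-SVP in the gas phase, the energies are given in electronic energy and a barrier is counted from the separated molecules, unless something else is named. For this step the calculation gives a barrier that comes to 4.6 kcal/mol in electronic energy above the separated molecules at B3LYP-D3(BJ)/def2-SVP in the gas phase. Across the whole step it finds a reaction energy of -59.8 kcal/mol in electronic energy between the separate, relaxed molecules of the two sides at B3LYP-D3(BJ)/def2-SVP in the gas phase.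

What values appear when the basis set changes and the rest of the level stays? This change brings a barrier that comes to 3.3 kcal/mol in electronic energy above the separated molecules at B3LYP-D3(BJ)/6-31G(d)//B3LYP-D3(BJ)/def2-SVP in the gas phase. The step then comes out with a reaction energy of -60.4 kcal/mol in electronic energy between the separate, relaxed molecules of the two sides at B3LYP-D3(BJ)/6-31G(d)//B3LYP-D3(BJ)/def2-SVP in the gas phase. As a shift, in electronic energy in the gas phase, the change from B3LYP-D3(BJ)/def2-SVP to B3LYP-D3(BJ)/6-31G(d)//B3LYP-D3(BJ)/def2-SVP lowers the barrier, counted from the separated molecules, by 1.3 kcal/mol.

Two levels with other functionals remain, and these two share one basis set. What does the calculation return for each of them?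

The hybrid with the dispersion term comes next, with a barrier that comes to 8.1 kcal/mol in electronic energy above the separated molecules at PBE0-D3(BJ)/def2-TZVP//B3LYP-D3(BJ)/def2-SVP in the gas phase. For the whole step it yields a reaction energy of -60.9 kcal/mol in electronic energy between the separate, relaxed molecules of the two sides at PBE0-D3(BJ)/def2-TZVP//B3LYP-D3(BJ)/def2-SVP in the gas phase. As a shift, in electronic energy in the gas phase, the change from B3LYP-D3(BJ)/def2-SVP to PBE0-D3(BJ)/def2-TZVP//B3LYP-D3(BJ)/def2-SVP raises the barrier, counted from the separated molecules, by 3.5 kcal/mol.

The remaining level closes the series with a barrier that comes to 13.1 kcal/mol in electronic energy above the separated molecules at M06-2X/def2-TZVP//B3LYP-D3(BJ)/def2-SVP in the gas phase. For the whole step it yields a reaction energy of -54.7 kcal/mol in electronic energy between the separate, relaxed molecules of the two sides at M06-2X/def2-TZVP//B3LYP-D3(BJ)/def2-SVP in the gas phase. As a shift, in electronic energy in the gas phase, the change from B3LYP-D3(BJ)/def2-SVP to M06-2X/def2-TZVP//B3LYP-D3(BJ)/def2-SVP raises the barrier, counted from the separated molecules, by 8.5 kcal/mol.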